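Look at the groups before anything else, in the reaction as drawn: `C[C:4]1=[CH:3][CH2:7][C:1](Cc2ccccc2)=[CH:5][CH2:11]1>>C[c:4]1[cH:3][cH:7][c:1](Cc2ccccc2)[cH:5][cH:11]1.[H][H]`. On the left you have a carbon ring of six atoms with two substituents on it. C4 bears a methyl group and C1 bears a benzyl group, and those two carbons stand opposite each other across the ring. As drawn, from left to right, this step is a loss of dihydrogen from a cyclohexa-1,4-diene to an arene.

Which carbons give up the hydrogens? You want the two ring carbons that carry two hydrogens each, and those are C7 and C11. The named hydrogens show you which ones go: H7 on C7 and H11 on C11. Neither of these carbons bears a group other than its hydrogens.

What stands next to them, then? C7 has two ring neighbours. One is C1, with the benzyl group, and the other is C3, which bears one hydrogen. C11 also has two ring neighbours. One is C4, with the methyl group, and the other is C5, which bears one hydrogen. So you can see that each of the two carbons has one neighbour with a substituent and one neighbour without. The two double bonds as drawn are C3-C4 and C5-C1, and the substituents stand on C4 and C1.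

Now, which bonds change? One bond forms, H7-H11, and it joins the two hydrogens into the small product molecule. Two bonds break, H7-C7 and C11-H11. What about the ring itself? None of its bonds breaks, but all six of them change in order. C7-C3, C7-C1, C4-C11 and C11-C5 gain double-bond character, while C3-C4 and C5-C1 shed some of theirs. On the right you find the same ring as the arene, with one hydrogen left on each of C7 and C11. The methyl group is still on C4 and the benzyl group is still on C1, and the bonds that hold those two groups are absent from the list of changes.

How far a bond has come means the share that it has made of its change in Wiberg bond order between the path's two ends; energies are electronic, at B3LYP-D3(BJ)/def2-SVP, in the gas phase, counted from the minimum at the reactant end of the path. The barrier comes to 47.2 kcal/mol, the reaction energy to -0.3 kcal/mol. The saddle point has H7-H11 at 1.04 Å (bond order 0.43), H7-C7 at 1.50 Å (bond order 0.46) and C11-H11 at 1.50 Å (bond order 0.46). The 45 steps of its class, computed alike, have a median of 47% for how far the three forming and breaking bonds have come at the saddle point, and eight of ten lie between 46% and 48%; here it is 48% on the mean: this step lies at the upper edge of that span, within a point of its end. Of these steps the half with a reaction energy of -3.4 kcal/mol or under has its saddle points at a median of 46%, the other half at 48%: in this class the bonds have come less far at the saddle points of the more downhill steps; this step is of the less downhill half. Its class beside two others computed alike, in the order of their median reaction energies; each gives that median and the median of how far the bonds have come at the saddle points: a diimide reduction of an alkene, 222 steps: -71.4 kcal/mol, 21%; a 4 pi electrocyclic ring closure of a pentadienyl cation, 43 steps: -19.5 kcal/mol, 29%; this step's class, 45 steps: -3.4 kcal/mol, 47%. On a next step of this step's class allow for one point to either side of the class's median: eight of ten or more of its steps lie within that; less far the more downhill that next step is.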